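The azide `C=CC[N:5]=[N+:4]=[N-:1]` carries an allyl group on N5, and N1 stands at the free end of its three-nitrogen chain. The ketone `C=CC(=O)[CH:7]=[CH2:6]` has two vinyl groups on its carbonyl carbon. In the vinyl group that reacts, C7 sits next to the carbonyl group and C6 is the methylene end. The step as drawn runs `C=CC[N:5]=[N+:4]=[N-:1].C=CC(=O)[CH:7]=[CH2:6]>>C=CC[N:5]1[N:4]=[N:1][C@@H:7](C(=O)C=C)[CH2:6]1`. As drawn, from left to right, this step is a 1,3-dipolar cycloaddition of an azide to an alkene. Two bonds form, N5-C6 and N1-C7. C6-C7 drops to a single bond, and N5-N4 drops to a single bond. The product holds a ring of five atoms, with the allyl group on one ring nitrogen and the acyl group on a ring carbon.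

The forecaster reasoned that the ketone conjugated with the double bond would lower its empty pi-star orbital and with it the barrier. It reasoned that the azide would be a rather stable dipole and that bending it toward the transition state would cost energy. The forecaster pictured two pi bonds traded for two sigma bonds and expected a clear release of energy. It thought that the azide's lost stabilisation would limit that release.

How high is the saddle point? What follows is electronic energy at ωB97M-V/def2-TZVP on geometries from B3LYP-D3(BJ)/def2-SVP in the gas phase, with each barrier counted from the separated molecules, wherever nothing else is named. The calculation gives a barrier of 12.7 kcal/mol in electronic energy above the separated molecules at ωB97M-V/def2-TZVP//B3LYP-D3(BJ)/def2-SVP in the gas phase. For the electronic barrier, the blind forecast of 18.5 kcal/mol for the barrier in electronic energy above the separated molecules at ωB97M-V/def2-TZVP//B3LYP-D3(BJ)/def2-SVP in the gas phase was 5.8 kcal/mol too high.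

The same saddle point can be quoted in other kinds of energy. With zero-point energy, the value is a barrier of 14.1 kcal/mol in electronic energy with zero-point energy above the separated molecules at ωB97M-V/def2-TZVP//B3LYP-D3(BJ)/def2-SVP in the gas phase. Enthalpy is the next kind, and here the saddle point stands at a barrier of 13.4 kcal/mol in enthalpy above the separated molecules at ωB97M-V/def2-TZVP//B3LYP-D3(BJ)/def2-SVP in the gas phase. Free energy brings a barrier of 27.2 kcal/mol in free energy (harmonic, 1 atm) above the separated molecules at ωB97M-V/def2-TZVP//B3LYP-D3(BJ)/def2-SVP in the gas phase. Going from electronic energy to free energy (harmonic, 1 atm) at B3LYP-D3(BJ)/def2-SVP in the gas phase raises the barrier, counted from the separated molecules, by 14.5 kcal/mol. The treatment of the low modes is the next choice, and it yields a barrier of 27.4 kcal/mol in free energy (low modes after Grimme, 1 atm) above the separated molecules at ωB97M-V/def2-TZVP//B3LYP-D3(BJ)/def2-SVP in the gas phase.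

The standard state of a free energy is the reference to which each species is referred; for dissolved molecules this is unit molar concentration in place of a fixed gas pressure. On that reference the harmonic treatment yields a barrier of 25.3 kcal/mol in free energy (harmonic, 1 M) above the separated molecules at ωB97M-V/def2-TZVP//B3LYP-D3(BJ)/def2-SVP in the gas phase. The low modes treated on the same reference give a barrier of 25.5 kcal/mol in free energy (low modes after Grimme, 1 M) above the separated molecules at ωB97M-V/def2-TZVP//B3LYP-D3(BJ)/def2-SVP in the gas phase.

Past the saddle point lies the product. The path ends with a -26.9 kcal/mol reaction energy in electronic energy between the minima at the two ends of the path at ωB97M-V/def2-TZVP//B3LYP-D3(BJ)/def2-SVP in the gas phase. The same two minima show a -22.3 kcal/mol reaction energy in electronic energy between the minima at the two ends of the path at B3LYP-D3(BJ)/def2-SVP in the gas phase. The separate molecules show a -31.0 kcal/mol reaction energy in electronic energy between the separate, relaxed molecules of the two sides at ωB97M-V/def2-TZVP//B3LYP-D3(BJ)/def2-SVP in the gas phase. The blind forecast of -33.0 kcal/mol for the reaction energy in electronic energy between the separate, relaxed molecules of the two sides at ωB97M-V/def2-TZVP//B3LYP-D3(BJ)/def2-SVP in the gas phase was 2.0 kcal/mol too low, which counts as a hit.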